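Which bonds does the step `C[N:8]=[N+:3]=[N-:9].c1coc(C[C:4]#[CH:1])n1>>C[n:8]1[n:3][n:9][cH:1][c:4]1Cc1ncco1` make, which of its bonds change, and what sits at the reacting atoms?

As drawn, from left to right, this step is a 1,3-dipolar cycloaddition of an azide to an alkyne.

N8-C4 and N9-C1 have to be made, and these two are the new bonds of the product; no atom leaves its partner, and nothing breaks as drawn. Two molecules stand on the left. One is methyl azide, a chain of three nitrogens, N8, N3 and N9, with a methyl group on N8, a formal plus charge on N3 and a formal minus charge on N9. The other is a terminal alkyne: C1 carries one hydrogen and is triple-bonded to C4, and C4 carries a methylene group that joins it to the ring carbon between the oxygen and the nitrogen of an oxazole. One molecule stands on the right, a triazole, whose five-membered ring consists of N8, N3, N9, C1 and C4 and carries no formal charge. The triple bond between C4 and C1 has become a ring bond. In that ring, N8 keeps its methyl group, C4 its methylene group and C1 its hydrogen, and the methyl-bearing and methylene-bearing atoms are direct neighbours.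

One set of geometries, optimised at B3LYP-D3(BJ)/def2-SVP, serves both levels; by reaction energy is meant the difference between the separate, relaxed molecules of the two sides; the energies are electronic, in the gas phase. The reaction energy of this step is -78.2 kcal/mol at B3LYP-D3(BJ)/def2-SVP, -69.5 kcal/mol at B3LYP-D3(BJ)/def2-TZVP; that is a shift of +8.7 kcal/mol. For this class (427 counted steps), the median shift is +8.2 kcal/mol and eight of ten fall between +7.1 kcal/mol and +9.3 kcal/mol; this step, one of those counted, lies inside that span. As to a further step of the class, add 8.2 kcal/mol to the value at B3LYP-D3(BJ)/def2-SVP, and the result estimates its reaction energy at B3LYP-D3(BJ)/def2-TZVP; the margin is 1.1 kcal/mol, that span's farthest reach from its median; the margin tells how well the one level can stand in for the other in this class, not how accurate either is. Applied to this step, the rule turns -78.2 kcal/mol into -70.0 kcal/mol (plus 8.2 kcal/mol); the calculation at B3LYP-D3(BJ)/def2-TZVP has -69.5 kcal/mol, 0.5 kcal/mol away, inside the margin.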